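How much does the barrier of this step depend on the kind of calculation, and what margin do I allow on a next step of the same sort?

Let us start from the drawing: `C/[CH:8]=[C:3](/C)N.[H]/N=[C:4](\C)[NH2:2]>>[H]/N=[C:4](\C)[CH:8](C)[C:3](C)(N)[NH2:2]`. A carbon-carbon bond forms, a carbon-nitrogen bond forms, a carbon-nitrogen bond breaks and a carbon-carbon double bond becomes a single bond: this step and the other members of its class, steps that start from two molecules, taken from a public data set and computed anew, share this pattern of bonds. The class takes in which changing bonds share an atom and leaves out all else in a structure; in size the members go up to 10 non-hydrogen atoms.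

Now look at the groups on the reacting atoms. In the enamine `C/[CH:8]=[C:3](/C)N`, C3 and C8 share the double bond. C3 carries a methyl group and an amino group, and C8 carries a methyl group and one hydrogen. In the amidine `[H]/N=[C:4](\C)[NH2:2]`, C4 carries a methyl group, an imine nitrogen with its one hydrogen, and the amino nitrogen N2 with its two hydrogens. The reacting atoms are therefore C3, C8, C4 and N2. The new bond C4-C8 forms between the amidine carbon and the hydrogen-bearing end of the double bond. The new bond N2-C3 forms at the other end of that double bond. C4-N2 breaks, and C3-C8 drops to a single bond. At the saddle point these four atoms form a ring. In the product, C3 bears two amino groups beside its methyl group, and C4 bears C8 where N2 stood.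

Both barriers are electronic energies in the gas phase, counted from the separated molecules, on geometries from B3LYP-D3(BJ)/def2-SVP. At M06-2X/def2-TZVP this step's barrier is 55.1 kcal/mol, at ωB97M-V/def2-TZVP 53.0 kcal/mol: a move by -2.1 kcal/mol. Eight of ten of the 217 steps of its class computed alike show a move between -2.0 kcal/mol and +0.2 kcal/mol, with a median of -0.9 kcal/mol: this step lies under the lower end of that span. Here the allowance outweighs the class's median move, -0.9 kcal/mol; take the barrier at M06-2X/def2-TZVP of a next step computed alike and add the median of its class; the barrier at ωB97M-V/def2-TZVP should lie within 1.1 kcal/mol of that: the sum lay that near in eight of ten or more of the steps counted. With nothing added this step's barrier at M06-2X/def2-TZVP lies 2.1 kcal/mol from the one at ωB97M-V/def2-TZVP; the class's median brings it to 54.2 kcal/mol, which is 1.2 kcal/mol off: outside the allowance. This step is one of the 217 steps counted.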